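`CN=[C:8]=[N:9]C.N#Cc1cccc([C:3](=[O:2])[OH:1])c1`

A methyl group sits on N9 and a second one on the unlabelled nitrogen of the carbodiimide, while C8, the central carbon, carries no hydrogen. The acid carbon C3 carries a benzene ring with a cyano group in the meta position. O2 is drawn as the carbonyl oxygen of the acid, O1 as its hydroxyl oxygen, and H1 as the hydroxyl hydrogen. The step as drawn is `CN=[C:8]=[N:9]C.N#Cc1cccc([C:3](=[O:2])[OH:1])c1>>C/N=[C:8](/[NH:9]C)[O:2][C:3](c1cccc(C#N)c1)=[O:1]`. As drawn, from left to right, this step is an addition of a carboxylic acid to a carbodiimide over a ring of six, giving the O-acylisourea.

The left side holds two molecules, the carbodiimide `CN=[C:8]=[N:9]C` and the acid `N#Cc1cccc([C:3](=[O:2])[OH:1])c1`. The right side holds one, `C/N=[C:8](/[NH:9]C)[O:2][C:3](=[O:1])c1cccc(C#N)c1`, and every atom of the two reactants stands in it. All three structures are drawn with no formal charges. Two bonds are new on the product side. C8-O2 forms between the central carbon of the carbodiimide and the carbonyl oxygen of the acid. N9-H1 forms as well, and it places the hydrogen of the acid on the carbodiimide nitrogen N9, which has no hydrogen on the left side. One bond is gone: O1-H1 breaks, and O1 is left with no hydrogen. In the drawing, N9-C8 drops to a single bond. O2-C3 drops to a single bond too, and O2 now links C3 to C8. C3-O1 rises to a double bond, and O1 is the carbonyl oxygen of the product.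

Throughout this class two molecules become one; for both reaction energies the reactant side's energy is taken off the product side's: a difference between the separate, relaxed molecules of the two sides; geometries, harmonic frequencies and energies are all computed at B3LYP-D3(BJ)/def2-SVP in the gas phase. This step's reaction energy is -20.7 kcal/mol in electronic energy and -18.1 kcal/mol with zero-point energy: a correction of +2.6 kcal/mol. The correction is a change in zero-point energy, the energy that every vibration keeps even at absolute zero: one molecule made from two has more vibrations than the two had together. Leaving the class aside and counting all 22,029 computed steps in which two molecules become one, none larger than 28 non-hydrogen atoms, the correction has a median of +4.5 kcal/mol, and four in five lie between +3.4 kcal/mol and +5.6 kcal/mol; without a class to go by, the estimate is the electronic reaction energy plus 4.5 kcal/mol, give or take 1.1 kcal/mol. That count is mostly of cycloadditions, though, and a whole class of any kind can lie outside its margin. Set apart as this class, 49 counted steps show a median correction of +2.6 kcal/mol, with +2.4 kcal/mol to +2.9 kcal/mol for four in five; the step told here stands inside that range. For a further step of the class: add 2.6 kcal/mol to its electronic reaction energy to obtain the one with zero-point energy; margin 0.3 kcal/mol, that range's farthest reach from its median; it is the correction's spread that the margin measures: how accurate the reaction energy is at this level is another matter. Here the rule by the count of molecules yields -16.2 kcal/mol and the calculation -18.1 kcal/mol: a gap of 1.9 kcal/mol, outside that rule's margin of 1.1 kcal/mol. The class's rule on this step: -20.7 kcal/mol plus 2.6 kcal/mol gives -18.1 kcal/mol, which is the computed value to the tenth; the nearer estimate is the class's.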